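The question is how high the barrier of the step `[H]/[N:3]=[CH:5]/C(=O)O.C[CH2:9][CH2:4][OH:8]>>[O:8]=[CH2:4].C[CH2:9][CH:5](C(=O)O)[NH2:3]` stands, how long its two partial carbon-carbon bonds are at the saddle point, and where on the path that saddle point lies. The forecaster saw the structures and the bonds that change, and it saw no number of the calculation. Partner A is `C[CH2:9][CH2:4][OH:8]`, which bears O8, C4, H8 and C9, and partner B is `[H]/[N:3]=[CH:5]/C(=O)O`, which bears N3 and C5. Partner A is a chain in which C9 is joined to C4, C4 to O8 and O8 to H8. Partner B has a double bond C5-N3, and C5 bears the carboxylic acid group. Read from the drawn structures, C9-C5 and H8-N3 form while C4-C9 and O8-H8 break. C4-O8 rises to a double bond and C5-N3 drops to a single bond. In the products, `[CH2:4]=[O:8]` holds C4 and O8, and `C[CH2:9][CH:5]([NH2:3])C(=O)O` holds C9 on C5 and the former H8 on N3. The reacting atoms form a ring of six atoms at the transition state: O8, H8, N3, C5, C9 and C4.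

The forecaster pictured the step as the carbon analogue of a hydride transfer from an alcohol to an imine. It reasoned that an alkyl group could not bridge two centres cheaply because its bonding is directional. The forecaster judged that the barrier should lie above that of the matching hydride transfer. It expected both partial carbon-carbon bonds to be stretched and unbroken at the transition state, with C9-C5 slightly longer than C4-C9. The forecaster reasoned that a strong carbonyl and a new nitrogen-hydrogen bond should make the step moderately exothermic. It expected a central transition state on those grounds.

Geometry comes first. The saddle point has a single imaginary frequency of 680i cm-1, and O8-H8 makes up 64% of the stretching of the four forming and breaking bonds in the imaginary mode. On the breaking side, the path starts with C4-C9 measuring 1.53 Å at the reactant end of the path. The optimised saddle point has C4-C9 measuring 2.17 Å at the transition state. The forecast of 2.10 Å for C4-C9 is 0.07 Å shorter than the calculated value and counts as a hit. On the forming side, the path closes with C9-C5 measuring 1.55 Å at the product end of the path, and the saddle point has C9-C5 measuring 2.50 Å at the transition state. The forecast of 2.20 Å for C9-C5 is 0.30 Å shorter than the calculated value. For H8 in transit, the structure has O8-H8 measuring 1.41 Å and H8-N3 measuring 1.11 Å.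

Position on the path is the next matter. By bond order is meant the Wiberg bond order in the IAO basis, by charge the IAO charge, at B3LYP-D3(BJ)/def2-SVP. For the two bonds that form, the bond order of C9-C5 at the transition state, 0.26, is smaller than that of H8-N3, 0.63. For the two that break, the bond order of O8-H8 at the transition state, 0.25, is smaller than that of C4-C9, 0.45. C9-C5 stands at 27% of its change in bond order at the transition state, while C4-C9 stands at 55% of its change in bond order. H8-N3 stands at 69% of its change in bond order, and O8-H8 stands at 72% of its change in bond order. The four forming and breaking bonds have made 56% of their change in bond order on average, with a synchronicity of 0.82 at the transition state. The blind forecast that the transition state would be central holds: the saddle point is central. Along the path the bonds change in one stage. Along the path C9-C5 lags behind O8-H8, and along the path C9-C5 lags behind C4-C9.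

Energy remains. Barriers are counted from the complex of the two partners; unless something else is named they are given in electronic energy, in the gas phase, at ωB97M-V/def2-TZVP//B3LYP-D3(BJ)/def2-SVP. The step has a -5.3 kcal/mol reaction energy in electronic energy between the minima at the two ends of the path at ωB97M-V/def2-TZVP//B3LYP-D3(BJ)/def2-SVP in the gas phase. Of the two partners, the electronic distortion energy of partner B at B3LYP-D3(BJ)/def2-SVP in the gas phase, 8.9 kcal/mol, is smaller than that of partner A, 109.0 kcal/mol. The 109.0 kcal/mol of electronic energy to distort partner A, the 8.9 kcal/mol of electronic energy to distort partner B and the electronic interaction energy of -64.4 kcal/mol between them add up to the barrier of 53.5 kcal/mol in electronic energy above the separated molecules at B3LYP-D3(BJ)/def2-SVP in the gas phase. The step then has a barrier in electronic energy above the complex of the two partners at ωB97M-V/def2-TZVP//B3LYP-D3(BJ)/def2-SVP in the gas phase that comes to 70.8 kcal/mol. The blind forecast of 50.0 kcal/mol for the barrier in electronic energy above the complex of the two partners at ωB97M-V/def2-TZVP//B3LYP-D3(BJ)/def2-SVP in the gas phase lies 20.8 kcal/mol under the calculated value.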